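`CC(=O)[N-:6][N+:8](C)=[CH2:1].C1CC1[CH:2]=[CH2:3]>>CC(=O)[N:6]1[N:8](C)[CH2:1][CH2:3][C@@H:2]1C1CC1`

`CC(=O)[N-:6][N+:8](C)=[CH2:1].CC(=O)N[CH:2]=[CH2:3]>>CC(=O)N[C@H:2]1[N:6](C(C)=O)[N:8](C)[CH2:1][CH2:3]1`

The two reactions shown share their class: either one, taken from left to right as drawn, is a 1,3-dipolar cycloaddition of an azomethine imine to an alkene.

One group is exchanged between the two reactions: the cyclopropyl member carries a cyclopropyl group on C2, and the acetamido member carries an acetamido group there. The cyclopropyl group is joined to C2 through one of its ring carbons, the acetamido group through its nitrogen atom. The left-hand side of each member holds two separate molecules. One is the azomethine imine, in which the methylene carbon C1 is doubly bonded to the positively charged N8; N8 bears a methyl group and is joined to the negatively charged N6, which bears an acetyl group. The other is the alkene, with the double bond C3-C2 and a methylene end at C3. The right-hand side of each member is one neutral molecule with a five-membered ring holding two neighbouring nitrogen atoms. The new bonds are C1-C3 and N6-C2. C1-N8 and C3-C2 each drop to a single bond, and the formal charges on N6 and N8 are gone. The changed group stands directly on C2, an atom whose bonds change: on the left-hand side C2 is an alkene carbon, on the right-hand side a ring carbon bonded to N6 and C3.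

One definition serves both members: right-hand side less left-hand side, taken between the separate, relaxed molecules of the two sides; in the solvent model no structure is relaxed again: reactants and products stand as optimised in the gas phase; neither the kind of energy nor the level changes: each number is an electronic reaction energy at B3LYP-D3(BJ)/def2-SVP; which member has the lower, that is the more negative, reaction energy is said only for differences above 1.0 kcal/mol.

For the reaction energy in the gas phase the calculation returns -48.9 kcal/mol for the cyclopropyl member and -48.9 kcal/mol for the acetamido member, one and the same value to the tenth: no lower member is named.

In a conductor-like polarizable continuum model of acetonitrile the cyclopropyl member shows a reaction energy of -45.2 kcal/mol, the acetamido member one of -42.1 kcal/mol; the two differ by 3.1 kcal/mol, with the cyclopropyl member the lower.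

Subtracting the cyclopropyl member's reaction energy from the acetamido member's gives the energy of a formal exchange: the acetamido member's reaction forwards, the cyclopropyl member's backwards.

The cyclopropyl member's reaction energy shifts by +3.7 kcal/mol between the gas phase and the conductor-like model of acetonitrile; the acetamido member's shifts by +6.8 kcal/mol; with its sign, the difference is 0.0 kcal/mol before and +3.1 kcal/mol after the change, 3.1 kcal/mol apart.

In this class, where 113 pairs of 146 reactions are counted, the median shift of a reaction energy is 4.2 kcal/mol in size, the median change of a difference 1.0 kcal/mol; eight in ten differences change by 1.7 kcal/mol or less; a lower member can be named in the gas phase in 82 pairs: in the conductor-like model of acetonitrile the same member is lower in 71, the other in 1, and the call is too close in 10; this pair was itself counted.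

In the case of one more pair from this class, the difference in the conductor-like model of acetonitrile can be put equal to the one in the gas phase, a rule that is off by 1.7 kcal/mol or less eight times out of ten; of the 82 ranked pairs the ranking survives in 71; single reaction energies are shifted at least twice as much, 4.2 kcal/mol against 1.0 kcal/mol in the median; the accuracy of the continuum model is not what these counts test.

The rule, applied to this pair, misses by 3.1 kcal/mol, outside the 1.7 kcal/mol allowed; the call is too close in the gas phase; in the conductor-like model of acetonitrile the lower reaction energy belongs to the cyclopropyl member.

How often such an estimate holds was counted on some computed cases of the class; for further cases it may hold less often.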